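The question is which bonds change in `C[C@@H:4]1[C:8](=O)[O:7][CH2:3][CH:2]=[C:5]1c1ccccc1>>C/[CH:4]=[C:5](/c1ccccc1)[CH:2]=[CH2:3].O=[C:8]=[O:7]` and what barrier the calculation gives for this step.

Two bonds have to break, C4-C8 and C3-O7, and no new connection between atoms has to be made. The starting material `C[C@@H:4]1[C:8](=O)[O:7][CH2:3][CH:2]=[C:5]1c1ccccc1` is a six-membered lactone, and its ring runs C4, C8, O7, C3, C2, C5 and back to C4. C8 is the carbonyl carbon of the ester group, O7 is the ring oxygen of that group, C3 is a methylene carbon, C2 bears one hydrogen, C5 bears the phenyl group, and C4 bears the methyl group and one hydrogen. The ring has one carbon-carbon double bond, C5-C2.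

Cutting C4-C8 and C3-O7 takes the ring apart into two fragments. One fragment holds C8, O7 and the carbonyl oxygen: that is carbon dioxide, `O=[C:8]=[O:7]`, so O7-C8 rises to a double bond. The other fragment is the four-carbon chain C4, C5, C2, C3, with the methyl group on C4 and the phenyl group on C5. Each end of this chain has lost a bond, C4 its bond to C8 and C3 its bond to O7. The ring double bond supplies the new partners: C4-C5 rises to a double bond, C2-C3 rises to a double bond, and C5-C2 drops to a single bond. The result is the diene `[CH2:3]=[CH:2]/[C:5](=[CH:4]\C)c1ccccc1`, with the phenyl group on the inner carbon C5 and a methylene end at C3. C4 carries four different groups in the lactone and is a stereocentre as drawn; in the diene it is a double-bond carbon. Counted in electron pairs, three pairs shift around the ring, and neither side of the drawn step has a charged atom. The drawings fix the bond changes; the height of the barrier comes from the calculation.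

Each number in a solvent rests on single points at the gas-phase geometries, in electronic energy at B3LYP-D3(BJ)/def2-SVP, and is set against the gas phase; the barrier is counted from the minimum at the reactant end of the path; up to 0.5 kcal/mol counts as about the same. For this step the calculation gives a barrier of 41.9 kcal/mol in the gas phase. In acetonitrile the conductor-like model lowers the barrier by 2.3 kcal/mol and SMD lowers it by 1.5 kcal/mol. In toluene the conductor-like model lowers the barrier by 1.1 kcal/mol and SMD lowers it by 0.6 kcal/mol. Of the two solvents in the conductor-like model, acetonitrile gives the lower barrier, by 1.2 kcal/mol. The charges are IAO charges. The labelled atoms are the ring atoms of the lactone as drawn, C2, C3, C4, C5, O7 and C8; at them C4-C8 and C3-O7 break, C4-C5, C2-C3 and O7-C8 each rise to a double bond, and C5-C2 drops to a single bond. Signs aside, the labelled atoms bear 0.32 e more charge at the transition state than at the reactant end of the path. In every 100 steps computed alike whose labelled atoms bear over 0.10 e more charge, signs aside, at the transition state, acetonitrile in the conductor-like model lowers the barrier in 71, raises it in 9 and leaves it about the same in 20: this step belongs to the 71 with the lower barrier; in SMD acetonitrile lowers this step's barrier.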